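`C[C:2](O[NH:5][C:9]#N)=[O:6]`

N5-C2 has to form, C9-O6 has to form, N5-C9 has to break, and C2-O6 changes its order, in this reaction: `C[C:2](O[NH:5][C:9]#N)=[O:6]>>C[C@:2]1([O:6][C:9]#N)O[NH:5]1`. The class of this step gathers steps that start from one molecule, drawn from two public data sets and recomputed at one level, in each of which, as here, a carbon-nitrogen bond forms, a carbon-oxygen bond forms, a carbon-nitrogen bond breaks and a carbon-oxygen double bond becomes a single bond. The sorting looks at the changing bonds and at which of them share an atom, at nothing beyond in the molecule; the members hold up to 9 non-hydrogen atoms.

What does the reactant carry at these atoms? C2 is the carbonyl carbon of an acetyl group: it bears a methyl group, the double-bonded O6 and a single-bonded oxygen, and that oxygen links it to N5. N5 bears that oxygen, one hydrogen and the cyano group, attached through C9. The molecule has no ring as drawn.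

Where does each bond run? N5-C2 forms between the nitrogen and the carbonyl carbon. C9-O6 forms between the cyano carbon and the carbonyl oxygen. N5-C9 breaks, and C2-O6 drops to a single bond.

Which atoms close up at the saddle point? There N5, C2, O6 and C9, the reacting atoms, form a ring of four atoms.

What is new in the product? A ring of three atoms: C2, N5 and the oxygen between them. C2 is drawn as a stereocentre, with O6 outside the ring. O6 now carries the cyano group, and N5 bears C2 in place of C9.

Measured from the minimum at the reactant end of the path, the two barriers share one level, B3LYP-D3(BJ)/def2-SVP in the gas phase, which also gave geometries and harmonic frequencies; in this class one molecule passes through the saddle point. To the electronic barrier is added the change in zero-point energy, the energy that a molecule's vibrations keep even at absolute zero. This step's barrier: 81.8 kcal/mol in electronic energy, 80.7 kcal/mol with zero-point energy; the correction is -1.1 kcal/mol. The class is counted over 104 steps: their median correction is -1.8 kcal/mol, and four in five of them fall between -3.2 kcal/mol and -0.8 kcal/mol; the step told here lies inside that range. For a further step of the class: its electronic barrier less 1.8 kcal/mol, margin 1.4 kcal/mol: enough in at least four of five counted steps. On this step the rule predicts 80.0 kcal/mol, the calculation finds 80.7 kcal/mol, 0.7 kcal/mol away, inside the margin.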